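`O=[N+]([O-])c1cccc(/[C:3]([CH:5]=[CH2:9])=[CH:2]/[CH:6]=[C:1]=O)c1`

Which bonds among C1, C2, C3, C5, C6 and C9 have to be made and broken in `O=[N+]([O-])c1cccc(/[C:3]([CH:5]=[CH2:9])=[CH:2]/[CH:6]=[C:1]=O)c1>>O=[N+]([O-])c1cccc([C:3]2=[CH:5][CH2:9][C:1](=O)[CH:6]=[CH:2]2)c1`?

The step drawn here, read from left to right, is a six-electron ring closure of a dienylketene to a cyclohexa-2,4-dienone.

Let us take it bond by bond. C1-C9 forms, joining the two ends of the chain, and it closes a ring of six carbons: C1, C6, C2, C3, C5 and C9. No bond breaks in the drawing; the bonds along the chain change their order. At the ketene end, C1 is double-bonded to oxygen and to C6, and C1-C6 drops to a single bond. Along the chain, C6-C2 rises to a double bond, C2-C3 drops to a single bond, and C3-C5 rises to a double bond. At the vinyl end, C5-C9 drops to a single bond.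

Now for what sits on these atoms. C9 is a methylene end with two hydrogens, and in the product it stands in the ring between C5 and C1. C1 is the carbonyl carbon of the product's ring ketone. C6, C2 and C5 each carry one hydrogen. C3 carries no hydrogen: its substituent is a phenyl ring with a nitro group meta to the bond to C3, and in the reactant C3 also bears the vinyl group made up of C5 and C9.

Every structure stays as optimised in the gas phase; a solvent model changes the energy alone; every barrier here is an electronic energy at B3LYP-D3(BJ)/def2-SVP; a barrier is counted from the minimum at the reactant end of the path. The barrier of this step is 7.0 kcal/mol in the gas phase, 6.7 kcal/mol in a conductor-like polarizable continuum model of toluene, and the shift is -0.3 kcal/mol. With 67 steps of this class counted, a median shift of -0.2 kcal/mol is found, and a span of -0.3 kcal/mol to -0.1 kcal/mol for eight of ten; this step, itself counted, lies at the lower edge of that span. Where a further step of this class comes in, the barrier in the gas phase less 0.2 kcal/mol serves as the estimate of the one in the conductor-like model of toluene; that estimate has a margin of 0.1 kcal/mol, the span's greatest distance from the median; the margin is as wide as the shift scatters in the class and says nothing of a model's accuracy. For the step at hand, 7.0 kcal/mol less 0.2 kcal/mol gives 6.8 kcal/mol, beside 6.7 kcal/mol computed in the conductor-like model of toluene; the gap, 0.1 kcal/mol, lies inside the margin; had nothing been taken off, 0.3 kcal/mol would lie between the two.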